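In `[H]/N=[CH:8]\[CH2:3][N:1]=[C:6]=O>>[H]/N=[CH:8]\[N:1]1[C:6](=O)[CH2:3]1`, the bonds C3-C6 and C8-N1 have to be made and the bond C3-C8 has to be broken, while N1-C6 drops to a single bond. Sorted by what happens to the bonds, this step stands with steps that start from one molecule, from a public data set, recomputed alike, in which likewise a carbon-carbon bond forms, a carbon-nitrogen bond forms, a carbon-carbon bond breaks and a carbon-nitrogen double bond becomes a single bond. The sorting looks at the changing bonds and at which of them share an atom, at nothing beyond in the molecule; the members hold up to 10 non-hydrogen atoms. The reactant is a single open-chain molecule with an isocyanate group at one end and an imine group at the other. N1 and C6 are the nitrogen and the central carbon of the isocyanate group, and C6 carries a doubly bonded oxygen. C3 is a methylene carbon that links N1 to C8. C8 is the imine carbon: it bears one hydrogen and is doubly bonded to a nitrogen that also bears one hydrogen. The new bond C3-C6 joins the methylene carbon to the isocyanate carbon, and the new bond C8-N1 joins the imine carbon to the isocyanate nitrogen. The bond C3-C8 that breaks is the link between the methylene carbon and the imine carbon. At the saddle point the reacting atoms C3, C6, N1 and C8 form a ring of four atoms. New in the product is a three-membered ring of N1, C3 and C6, with C6 as its carbonyl carbon. N1 now bears the imine carbon C8 outside this ring. Counted from the minimum at the reactant end of the path: electronic energies, gas phase, geometries from B3LYP-D3(BJ)/def2-SVP throughout. The barrier of this step: 89.6 kcal/mol at M06-2X/def2-TZVP; 90.1 kcal/mol at ωB97M-V/def2-TZVP; the move, +0.5 kcal/mol. Of its class 101 steps are computed alike: for them that move has a median of +0.7 kcal/mol, and eight of ten lie between -1.2 kcal/mol and +2.2 kcal/mol: this step lies inside that span. Here the allowance outweighs the class's median move, +0.7 kcal/mol; for a next step of this class computed alike, add the class's median to its barrier at M06-2X/def2-TZVP and allow 1.9 kcal/mol either way for the barrier at ωB97M-V/def2-TZVP: the sum lay that near in eight of ten or more of the steps counted. This step's own barriers, 89.6 kcal/mol at M06-2X/def2-TZVP and 90.1 kcal/mol at ωB97M-V/def2-TZVP, differ by 0.5 kcal/mol; with the median added the sum reads 90.3 kcal/mol and misses by 0.2 kcal/mol: within the allowance. This step belongs to the 101 steps counted.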